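Start with what sits on the reacting atoms. In the nitrile sulfide `c1ccc([C:1]#[N+:8][S-:2])cc1`, C1 carries a phenyl ring and is joined by a triple bond to N8, and N8 has S2 as its other neighbour. The drawing puts a formal plus charge on N8 and a formal minus charge on S2, which stands at the open end of the chain. In the alkene `Fc1cccc([CH:4]=[CH2:6])c1`, C4 carries one hydrogen and the aryl ring with its fluorine, and that fluorine stands meta to the ring carbon bearing C4. C6, at the other end of the double bond, is a bare methylene end with hydrogens on it and nothing else. So each partner brings one carbon with a ring on it: C1 on one side, C4 on the other.

The step as drawn is `c1ccc([C:1]#[N+:8][S-:2])cc1.Fc1cccc([CH:4]=[CH2:6])c1>>Fc1cccc([C@@H:4]2[S:2][N:8]=[C:1](c3ccccc3)[CH2:6]2)c1`. The step drawn here, read from left to right, is a 1,3-dipolar cycloaddition of a nitrile sulfide to an alkene.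

Two bonds form: C1-C6 joins the phenyl-bearing carbon to the methylene end, and S2-C4 joins sulfur to the carbon with the aryl ring. The product holds a five-membered ring of one sulfur, one nitrogen and three carbons, with sulfur and nitrogen next to each other. C6-C4 drops to a single bond, and C1-N8, drawn triple on the left, is drawn double on the right. The phenyl ring stays on C1 and the aryl ring stays on C4.

Three things are open for anyone planning this step: the height of the barrier, the place of the transition state on the way, and the energy between the two ends of the path. To talk about energies, note that unless something else is named, an energy here is an electronic energy at B3LYP-D3(BJ)/def2-SVP in the gas phase and a barrier is counted from the complex of the two partners. Likewise, by bond order is meant the Wiberg bond order in the IAO basis, by charge the IAO charge. Along the path the bonds change in one stage.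

Take C1-C6 and S2-C4 on the path: at 1% of the stretch of the path in which the bonds change, the electronic energy at B3LYP-D3(BJ)/def2-SVP in the gas phase is 9.4 kcal/mol above the complex of the two partners, with C1-C6 at 2.69 Å (bond order 0.05), S2-C4 at 3.11 Å (0.05).

How high is the barrier? The calculation finds a barrier of 13.8 kcal/mol in electronic energy above the complex of the two partners at B3LYP-D3(BJ)/def2-SVP in the gas phase. Next to it stands a barrier of 17.1 kcal/mol in electronic energy above the complex of the two partners at ωB97M-V/def2-TZVP//B3LYP-D3(BJ)/def2-SVP in the gas phase.

Where does the transition state lie? The two forming bonds have made 25% of their change in bond order at the transition state, on average: by that measure (under 40% early, over 60% late) it is early; where it lies on the way, in per cent of the stretch, is another measure. 32% of the stretch of the path in which the bonds change lies before the transition state. Once more for C1-C6 and S2-C4, at 32% of the stretch of the path in which the bonds change, the electronic energy at B3LYP-D3(BJ)/def2-SVP in the gas phase is 13.8 kcal/mol above the complex of the two partners, with C1-C6 at 2.23 Å (bond order 0.29), S2-C4 at 2.86 Å (0.20).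

At 32% of that stretch the path is not yet at its end: the energy there lies 45.3 kcal/mol above the minimum at the product end of the path. The step has a reaction energy that comes to -31.5 kcal/mol in electronic energy between the minima at the two ends of the path at B3LYP-D3(BJ)/def2-SVP in the gas phase. B3LYP-D3(BJ)/def2-SVP puts this step's reaction energy too high: on the same geometries ωB97M-V/def2-TZVP gives -41.5 kcal/mol.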